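Question: for the reaction `C=[CH:4][N:3](O)[CH2:1][O:9]C>>O[N:3]=[CH2:1].C=[CH:4][O:9]C`, what would a reader of the structures alone foresee for the barrier, for the lengths of C4-O9 and N3-C4 at the saddle point and for the position of the transition state, and what does the calculation give?

The forecaster thought of a shift of the methoxy oxygen from one carbon neighbour of the nitrogen to the other. It reasoned that such a four-centre rearrangement should be costly in itself. The forecaster argued that the lone pair on nitrogen would push toward C1 as O9 departs, and it thought that the hydroxyl group on nitrogen would support the growing carbon-nitrogen double bond. The forecaster judged that these helpers would soften the cost somewhat, but it expected the stretching of two strong single bonds at once to keep the barrier high. For the geometry it expected N3-C4 to be clearly stretched and C4-O9 to be still long. The forecaster reasoned that bond making and bond breaking would be about equally advanced, and it assumed that the reaction would be only mildly downhill. From these two points the forecaster concluded that the transition state would be central.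

Now the structures themselves. The reactant `C=[CH:4][N:3](O)[CH2:1][O:9]C` carries on N3 a vinyl group through C4, a hydroxyl group and the methylene carbon C1, and C1 bears the methoxy oxygen O9. The products are `O[N:3]=[CH2:1]` and `C=[CH:4][O:9]C`. Between the two sides C4-O9 forms, N3-C4 breaks and C1-O9 breaks, while C1-N3 rises to a double bond. The reacting atoms C1, N3, C4 and O9 make a ring of four atoms at the transition state.

In that ring the calculation finds C4-O9 at 1.67 Å and N3-C4 at 1.92 Å and C1-O9 at 1.65 Å at the transition state. A word on terms: by bond order is meant the Wiberg bond order in the IAO basis, by charge the IAO charge, at B3LYP-D3(BJ)/def2-SVP on the data set's geometries. For the bond from oxygen to the vinyl carbon the calculation gives a bond order of 0.60 for C4-O9 at the transition state, and for the bond between carbon and nitrogen in the oxime fragment a bond order of 1.26 for C1-N3. On the two breaking bonds: the bond order of N3-C4 at the transition state, 0.48, is smaller than that of C1-O9, 0.62. On the share of change that each bond shows: C4-O9 stands at 57% of its change in bond order at the transition state, N3-C4 stands at 57% of its change in bond order, and C1-O9 stands at 37% of its change in bond order. On the two bonds at C4: N3-C4 and C4-O9 are about equally far along at the transition state. As an average, the three forming and breaking bonds have made 50% of their change in bond order on average at the transition state. The charges show how the four ring atoms divide the electrons: the calculation gives a charge of -0.28 e on O9 and a charge of -0.22 e on N3. The two carbon atoms carry a charge of 0.07 e on C4 and a charge of 0.02 e on C1.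

The energies come next, and their convention is this: the level is B3LYP-D3/TZVP in the gas phase and the energies are given in electronic energy, unless something else is named; a barrier is counted from the reactant as the data set optimised it on its own. The RGD1 data set reports no path followed from this saddle point at a DFT level; it assigned the saddle point to this reaction with a trained classifier; the energies, at B3LYP-D3/TZVP, are the set's own, and the bond orders and charges are ours, at B3LYP-D3(BJ)/def2-SVP on the set's geometries. For the forward step the calculation gives a barrier in electronic energy at B3LYP-D3/TZVP in the gas phase (above the reactant as the data set optimised it on its own) that comes to 75.9 kcal/mol. Between the two sides it gives an 8.1 kcal/mol reaction energy in electronic energy at B3LYP-D3/TZVP in the gas phase (between the molecules of the two sides, each as the data set optimised it on its own). For the way back it gives a reverse barrier of 67.8 kcal/mol in electronic energy at B3LYP-D3/TZVP in the gas phase (above the separate products, each as the data set optimised it on its own). At this level the forward reaction is uphill, so the forecaster's assumption that it would be mildly downhill does not hold.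

The verdicts follow, item by item. On the height of the barrier: the blind forecast of 42.0 kcal/mol for the barrier in electronic energy at B3LYP-D3/TZVP in the gas phase (above the reactant as the data set optimised it on its own) was 33.9 kcal/mol too low. On the forming bond: the blind forecast of 2.05 Å for C4-O9 at the transition state was 0.38 Å too long. On the breaking bond at nitrogen: the forecast of 1.95 Å for N3-C4 was 0.03 Å too long, which counts as a hit. On the position of the saddle point: the blind forecast that the transition state would be central holds: this is a central transition state.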